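In the imine `C/[N:8]=[CH:9]/C1OCCO1` a methyl group sits on N8, and a ring of five atoms with two oxygens sits on C9, which also carries one hydrogen. The diene partner, here `C[C:7]([CH:4]=[CH2:6])=[CH2:2]`, has bare methylene ends at C2 and C6. Its one substituent stands on C7, an inner carbon bonded to C2 and C4.

What do the members share? Each joins a diene to this same imine, as drawn for the methyl member in `C[C:7]([CH:4]=[CH2:6])=[CH2:2].C/[N:8]=[CH:9]/C1OCCO1>>C[C:7]1=[CH:4][CH2:6][N:8](C)[C@H:9](C2OCCO2)[CH2:2]1`. Two bonds form, C2-C9 and C6-N8, and the reacting atoms make a ring of six atoms at the transition state. In the drawn product C7-C4 rises to a double bond, while C2-C7, C4-C6 and C9-N8 each drop to a single bond.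

What differs from member to member? Only the group on C7. The other dienes are `[CH2:6]=[CH:4][C:7](=[CH2:2])F` for fluoro, `[CH2:6]=[CH:4][C:7](=[CH2:2])Cl` for chloro, `[CH2:6]=[CH:4][C:7](=[CH2:2])C(F)(F)F` for trifluoromethyl and `[CH2:6]=[CH:4][C:7](=[CH2:2])Br` for bromo. The new bonds end at C2 and C6, and the varied group stands on the carbon next to C2. The members fall into two groups as drawn: in fluoro, chloro and bromo a single atom is attached to C7, and in methyl and trifluoromethyl a carbon bearing three further atoms is attached there.

How high is the barrier in each member? Throughout, unless something else is named, an energy here is an electronic energy at ωB97M-V/def2-TZVP on geometries from B3LYP-D3(BJ)/def2-SVP in the gas phase and a barrier is counted from the separated molecules. The calculation finds that the barrier in electronic energy above the separated molecules at ωB97M-V/def2-TZVP//B3LYP-D3(BJ)/def2-SVP in the gas phase for the methyl member, 22.1 kcal/mol, is higher than that for the fluoro member, 21.0 kcal/mol. For the next pair, the barrier in electronic energy above the separated molecules at ωB97M-V/def2-TZVP//B3LYP-D3(BJ)/def2-SVP in the gas phase for the trifluoromethyl member, 19.0 kcal/mol, is lower than that for the chloro member, 20.3 kcal/mol. The remaining diene comes out with a barrier for the bromo member of 20.0 kcal/mol in electronic energy above the separated molecules at ωB97M-V/def2-TZVP//B3LYP-D3(BJ)/def2-SVP in the gas phase. Across the five stands a range of 3.1 kcal/mol between the lowest and the highest value of the barrier in electronic energy above the separated molecules at ωB97M-V/def2-TZVP//B3LYP-D3(BJ)/def2-SVP in the gas phase in the series.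

Where on the path does the transition state stand? For what comes now, the bond orders are of Wiberg's kind, in the IAO basis and the charges are IAO charges, at B3LYP-D3(BJ)/def2-SVP. The transition state is early in all five members.

How do the two new bonds compare in the methyl member? At the transition state of the methyl member, C6-N8 and C2-C9 are about equally far along.

What are the lengths of these bonds across the members? In rising order of the length of C2-C9 at the transition state: the methyl member, 2.26 Å; the chloro member, 2.30 Å, and the bromo member, 2.31 Å, and the fluoro member, 2.31 Å, and the trifluoromethyl member, 2.31 Å, about the same. In rising order of the length of C6-N8 at the transition state: the fluoro member, 2.02 Å, and the trifluoromethyl member, 2.02 Å, and the bromo member, 2.03 Å, and the chloro member, 2.03 Å, about the same; the methyl member, 2.07 Å.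

And what charge does C2 carry, the atom next to the varied group? In rising order of the charge on C2 at the transition state: the fluoro member, -0.37 e; the bromo member, -0.33 e, and the chloro member, -0.33 e, and the methyl member, -0.32 e, and the trifluoromethyl member, -0.31 e, about the same.

How does the reaction energy run across the five members? In rising order of the reaction energy in electronic energy between the separate, relaxed molecules of the two sides at ωB97M-V/def2-TZVP//B3LYP-D3(BJ)/def2-SVP in the gas phase: the trifluoromethyl member, -39.4 kcal/mol; the bromo member, -37.3 kcal/mol, and the chloro member, -37.0 kcal/mol, about the same; the fluoro member, -35.8 kcal/mol, and the methyl member, -35.6 kcal/mol, about the same.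

Does the reaction energy go along with the barrier here?

Among the five members, in every pair that differs in both, the lower barrier in electronic energy above the separated molecules at ωB97M-V/def2-TZVP//B3LYP-D3(BJ)/def2-SVP in the gas phase goes with the lower reaction energy between the separate, relaxed molecules of the two sides; in one further pair the barrier differs though the reaction energy does not.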